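Here is your case, with its reacting atoms labelled: `CCC[C:2]#[N+:8][S-:9].CC(C)(C)[C:3]#[CH:4]>>CCC[c:2]1[n:8][s:9][c:3](C(C)(C)C)[cH:4]1`. As drawn, from left to right, this step is a 1,3-dipolar cycloaddition of a nitrile sulfide to an alkyne. What sits on those atoms? On the left you have the nitrile sulfide `CCC[C:2]#[N+:8][S-:9]`: C2 carries a propyl chain and is drawn with a triple bond to N8, which bears the positive formal charge, while the terminal atom S9 bears the negative one. And the alkyne `CC(C)(C)[C:3]#[CH:4]`? C3 carries a tert-butyl group, C4 carries one hydrogen, and a triple bond joins the two. Which bonds must form? Two of them: C2-C4 links the carbon end of the nitrile sulfide to the hydrogen-bearing alkyne carbon, and S9-C3 links the sulfur to the alkyne carbon with the tert-butyl group. The triple bonds C2-N8 and C4-C3 end up as ring bonds of the product `CCC[c:2]1[n:8][s:9][c:3](C(C)(C)C)[cH:4]1`. How many atoms does that ring hold? Five, among them one nitrogen and one sulfur, and the product carries no formal charges. Barriers are heights above the separated molecules; every barrier here is an electronic energy at B3LYP-D3(BJ)/def2-SVP; every structure stays as optimised in the gas phase; a solvent model changes the energy alone. In the gas phase this step's barrier is 5.6 kcal/mol; in a conductor-like polarizable continuum model of acetonitrile it is 8.7 kcal/mol; the shift with the change of medium is +3.1 kcal/mol. In the class as counted, 413 steps, the barrier shifts by a median of +2.5 kcal/mol, in eight of ten steps by +1.9 kcal/mol to +3.8 kcal/mol; this step is one of the counted; it lies within that span. If a further step of this class is in question, the estimate of the barrier in the conductor-like model of acetonitrile is the value in the gas phase plus 2.5 kcal/mol; the margin that goes with the estimate is 1.3 kcal/mol (so far does the span reach from its median); such a margin leaves the continuum model's own error aside; with 1.3 kcal/mol of margin on 2.5 kcal/mol, eight cases of ten share the sign of the shift, while its size runs from +1.9 kcal/mol to +3.8 kcal/mol. Taking this step as the case, 5.6 kcal/mol plus 2.5 kcal/mol is 8.1 kcal/mol, and the calculation in the conductor-like model of acetonitrile has 8.7 kcal/mol; the two lie 0.6 kcal/mol apart, inside the margin; with nothing added the gap would be 3.1 kcal/mol.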